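I take the bonds from the drawn reaction, `C[C@@H:8]1[CH2:3][C:1](c2cccnc2)=[N:2]1>>C/[CH:8]=[N:2]\[C:1](c1cccnc1)=[CH2:3]`. C3-C8 breaks. C3-C1 rises to a double bond. N2-C8 rises to a double bond. C1-N2 drops to a single bond. C8 carries the methyl group and C1 carries the pyridine ring. The azetine ring has four atoms, and it is gone in the product. The step drawn here, read from left to right, is a four-electron ring opening of a 1-azetine.

Now I put my questions down. How high is the saddle point? What happens to that number when I change the kind of energy? From where do I count? Where does the reaction end up? I need a convention before I touch any energy: energies are given in electronic energy at ωB97M-V/def2-TZVP//B3LYP-D3(BJ)/def2-SVP in the gas phase, unless something else is named, and a barrier is counted from the reactant at its lowest located minimum.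

I begin with the bare electronic energy. The calculation finds a barrier of 41.7 kcal/mol in electronic energy above the reactant at its lowest located minimum at ωB97M-V/def2-TZVP//B3LYP-D3(BJ)/def2-SVP in the gas phase. That is my anchor, and I move on from it one term at a time.

Zero-point energy is the next term. Adding it, I write down a barrier of 39.9 kcal/mol in electronic energy with zero-point energy above the reactant at its lowest located minimum at ωB97M-V/def2-TZVP//B3LYP-D3(BJ)/def2-SVP in the gas phase.

The enthalpy of activation is the enthalpy difference between the transition state and the reactant. Here I have a barrier of 39.8 kcal/mol in enthalpy above the reactant at its lowest located minimum at ωB97M-V/def2-TZVP//B3LYP-D3(BJ)/def2-SVP in the gas phase. I also want the shift itself: going from electronic energy to enthalpy at B3LYP-D3(BJ)/def2-SVP in the gas phase lowers the barrier, counted from the reactant at its lowest located minimum, by 1.9 kcal/mol.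

Free energy is my next stop. I start with the harmonic treatment and get a barrier of 40.1 kcal/mol in free energy (harmonic, 1 atm) above the reactant at its lowest located minimum at ωB97M-V/def2-TZVP//B3LYP-D3(BJ)/def2-SVP in the gas phase.

Now I change how the low modes are treated. I note a barrier of 40.0 kcal/mol in free energy (low modes after Grimme, 1 atm) above the reactant at its lowest located minimum at ωB97M-V/def2-TZVP//B3LYP-D3(BJ)/def2-SVP in the gas phase.

The standard state is the last term to change. For the harmonic treatment I note a barrier of 40.1 kcal/mol in free energy (harmonic, 1 M) above the reactant at its lowest located minimum at ωB97M-V/def2-TZVP//B3LYP-D3(BJ)/def2-SVP in the gas phase. For the low-mode treatment I note a barrier of 40.0 kcal/mol in free energy (low modes after Grimme, 1 M) above the reactant at its lowest located minimum at ωB97M-V/def2-TZVP//B3LYP-D3(BJ)/def2-SVP in the gas phase.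

That finishes the kinds of energy, and I turn to the starting point. There is one reactant here, with no partner and no complex to count from. The minimum at the reactant end of the path is a zero of its own. Counting from there, I take a barrier of 41.7 kcal/mol in electronic energy above the minimum at the reactant end of the path at ωB97M-V/def2-TZVP//B3LYP-D3(BJ)/def2-SVP in the gas phase.

One question remains, and it concerns where the path ends. I find a 1.5 kcal/mol reaction energy in electronic energy between the minima at the two ends of the path at ωB97M-V/def2-TZVP//B3LYP-D3(BJ)/def2-SVP in the gas phase. I also find a -2.7 kcal/mol reaction energy in electronic energy between the minima at the two ends of the path at B3LYP-D3(BJ)/def2-SVP in the gas phase.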